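Question: which bonds change in this step, and how high is its barrier?

As drawn in `C[C:8](=[CH2:6])[C:4](c1ccc([N+](=O)[O-])cc1)=[N+:3]=[N-:7]>>C[C:8]1=[C:4](c2ccc([N+](=O)[O-])cc2)[N:3]=[N:7][CH2:6]1`, the diazo carbon C4 bears a para-nitrophenyl group and a single bond to C8, and C8 bears a methyl group and a double bond to the methylene carbon C6. As drawn, from left to right, this step is a 1,5-electrocyclisation of a vinyldiazo compound to a 3H-pyrazole.

The reactant is an open chain of five heavy atoms, C6, C8, C4, N3 and N7, with the methylene carbon C6 at one end and the terminal nitrogen N7 at the other. N3 carries a formal positive charge and N7 a formal negative charge. C8 and C4 carry no hydrogen, and the two hydrogens among the reacting atoms both sit on C6. One bond forms, C6-N7, and it joins the two ends of the chain. C6-C8 drops to a single bond. C8-C4 rises to a double bond. The double bond between the diazo carbon and the nitrogen next to it is drawn as a single bond in the product. The product `C[C:8]1=[C:4](c2ccc([N+](=O)[O-])cc2)[N:3]=[N:7][CH2:6]1` is a five-membered ring of three carbons and two nitrogens. In it, C6 is a methylene carbon bonded to N7, C8 and C4 share the new ring double bond with the methyl group on C8 and the para-nitrophenyl group on C4, and the formal charges on N3 and N7 are gone.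

B3LYP-D3(BJ)/def2-SVP, gas phase, for energies, geometries and harmonic frequencies alike; in this class one molecule passes through the saddle point, and both barriers count from the reactant at its lowest located minimum. The zero-point energy is the vibrational energy left at absolute zero; the saddle point's share less the starting point's is added to the electronic barrier. With zero-point energy the barrier of this step reads 23.2 kcal/mol, in electronic energy 24.0 kcal/mol: they differ by the correction, -0.8 kcal/mol. 74 steps of the class are counted: their median correction is -1.0 kcal/mol, and four of five run from -1.2 kcal/mol to -0.8 kcal/mol; this step's correction lies at the upper end of that range. To estimate a further step of this class, take 1.0 kcal/mol off its electronic barrier and expect to be within 0.2 kcal/mol, as for at least four in five counted steps. Here: 23.0 kcal/mol with the median correction, 23.2 kcal/mol by the calculation: 0.2 kcal/mol apart, inside the margin.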